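`C[c:9]1[cH:1][cH:5]c(=O)o[cH:6]1.CC(C)(C)[C:7]#[CH:4]>>CC(C)(C)[C:7]1=[CH:4][C@@H:5]2C(=O)O[C@H:6]1[C:9](C)=[CH:1]2`

`O=c1o[cH:6][c:9](C(F)(F)F)[cH:1][cH:5]1.CC(C)(C)[C:7]#[CH:4]>>CC(C)(C)[C:7]1=[CH:4][C@H:5]2C(=O)O[C@@H:6]1[C:9](C(F)(F)F)=[CH:1]2`

The two reactions shown share their class: either one, taken from left to right as drawn, is a Diels-Alder reaction of a 2-pyrone with an alkyne.

Both reactions start from the same alkyne, in which C4 carries a hydrogen and C7 a tert-butyl group, and both label the pyrone ring alike: C5 stands next to the carbonyl carbon, C6 next to the ring oxygen, and C1 and C9 link C5 to C6 along the remaining side of the ring. On the left-hand side of the methyl member and of the trifluoromethyl member stand two separate molecules, this alkyne and a pyrone. On each right-hand side stands one molecule, in which three two-atom bridges join C5 and C6: C4 and C7, C1 and C9, and the carbonyl carbon with the ring oxygen. C5-C4 and C6-C7 are the two new bonds. No bond is gone. In the pyrone as drawn, C5-C1 and C9-C6 are double, and each drops to a single bond. C1-C9 rises to a double bond. C4-C7 drops from a triple to a double bond. The one group that is changed stands on C9: a methyl group in the methyl member, a trifluoromethyl group in the trifluoromethyl member. On the left-hand side C9 lies in the pyrone ring next to C6, an end of a new bond. On the right-hand side the group remains on C9, now an end of the double bond C1-C9 and still next to C6. C9 itself takes up no new partner atom, though two of its bonds change order.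

The structures of reactants and products were optimised once, at B3LYP-D3(BJ)/def2-SVP, and both levels use them; right-hand side less left-hand side, taken between the separate, relaxed molecules of the two sides: that is either member's reaction energy; two reaction energies within 1.0 kcal/mol of each other are too close to call; otherwise the more negative one is named as the lower; what is compared throughout is the electronic reaction energy in the gas phase. At B3LYP-D3(BJ)/def2-SVP the methyl member shows a reaction energy of -39.0 kcal/mol, the trifluoromethyl member one of -40.3 kcal/mol; the difference comes to 1.3 kcal/mol, and the lower value belongs to the trifluoromethyl member. At ωB97M-V/def2-TZVP the reaction energy of the methyl member is -41.2 kcal/mol and that of the trifluoromethyl member -41.4 kcal/mol; the two differ by 0.2 kcal/mol: too close to call. Run the trifluoromethyl member's reaction forwards and the methyl member's backwards, on paper: the energy of that exchange is the trifluoromethyl member's reaction energy less the methyl member's. As the level changes, the methyl member's reaction energy shifts by -2.2 kcal/mol, the trifluoromethyl member's by -1.1 kcal/mol; that takes the difference from -1.3 kcal/mol to -0.2 kcal/mol: a change of 1.1 kcal/mol. The count for this class covers 533 pairs built from 315 reactions: one reaction energy shifts by 1.9 kcal/mol and a pair's difference by 0.4 kcal/mol (median sizes); in eight pairs out of ten the difference changes by 0.9 kcal/mol at most; ranking is possible at B3LYP-D3(BJ)/def2-SVP for 414 pairs: at ωB97M-V/def2-TZVP the ranking comes out the same in 391, opposite in none, too close to call in 23; that count includes this pair. Looking ahead to the next pair of this class, the difference at B3LYP-D3(BJ)/def2-SVP is kept as the estimate at ωB97M-V/def2-TZVP, with 0.9 kcal/mol either way covering eight cases out of ten; the lower member stays the lower in 391 of 414 pairs that can be ranked; the 0.4 kcal/mol of a difference compares with 1.9 kcal/mol for a reaction energy on its own: at least double; the counts compare one setting with the other and give no verdict on either level. This pair: a change of 1.1 kcal/mol in the difference, outside the 0.9 kcal/mol that covers eight pairs in ten; the trifluoromethyl member lies lower at B3LYP-D3(BJ)/def2-SVP, while at ωB97M-V/def2-TZVP no lower member can be named.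

How often such an estimate holds was counted on some computed cases of the class; for further cases it may hold less often.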